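`CC(C)CC[CH2:6][c:2]1[n:7][o:4][c:8](=O)[o:9]1>>CC(C)CC[CH2:6][N:7]=[C:2]=[O:9].O=[C:8]=[O:4]`

`CC(=O)C[CH2:6][c:2]1[n:7][o:4][c:8](=O)[o:9]1>>CC(=O)C[CH2:6][N:7]=[C:2]=[O:9].O=[C:8]=[O:4]`

Read from left to right, both reactions drawn here are of one class: each is a loss of carbon dioxide from a dioxazolone to an isocyanate (the Lossen type).

One group is all that separates the two structures: the isobutyl member carries an isobutyl group where the acetyl member carries an acetyl group. The rest of the drawing is common to both. Each molecule is a five-membered ring of C2, N7, O4, C8 and O9, with a carbonyl oxygen on C8 and a side chain on C2. That chain reaches the ring through the methylene carbon C6. The next carbon along the chain is a second methylene, and the changed group hangs on it. One carbon therefore stands between the group and C6, an atom that gains one bond and loses another, and no atom of the group carries a label. The same bonds change in both reactions. C6-N7 forms, and C6-C2 breaks, so the chain ends up on nitrogen in place of carbon. N7-O4 and C8-O9 break, which opens the ring. C2-O9 rises to a double bond, and O4-C8 gains double-bond character. Each reaction gives two molecules. One is the isocyanate, with N7, C2 and O9 in a row at the end of the chain and the changed group still in its place. The other is carbon dioxide, made of C8, O4 and the carbonyl oxygen.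

Which barrier is the lower is said only for gaps over 1.0 kcal/mol; the zero of both barriers is the reactant at its lowest located minimum; the energies in both media rest on the geometries optimised in the gas phase; the kind of energy and the level stay the same throughout: electronic energy, at B3LYP-D3(BJ)/def2-SVP.

The isobutyl member comes to a barrier of 38.3 kcal/mol in the gas phase, the acetyl member to one of 39.7 kcal/mol; the isobutyl member's is the lower by 1.4 kcal/mol.

For the isobutyl member the barrier in a conductor-like polarizable continuum model of acetonitrile is 39.3 kcal/mol, for the acetyl member it is 40.4 kcal/mol; the isobutyl member's is the lower by 1.1 kcal/mol.

Going from the gas phase to the conductor-like model of acetonitrile, the barrier of the isobutyl member moves by +1.0 kcal/mol, that of the acetyl member by +0.7 kcal/mol; the gap between the two, counted as the acetyl member's barrier less the isobutyl member's, changes from +1.4 kcal/mol to +1.1 kcal/mol, by 0.3 kcal/mol.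

Taking the counted pairs of the class together, 269 pairs of 190 reactions, the same change of medium moves a barrier by 0.7 kcal/mol in the median and a pair's gap by 0.4 kcal/mol, sizes without sign; eight of ten gaps move by 0.9 kcal/mol or less; counted over the 63 pairs whose gap is called in the gas phase: the same order in the conductor-like model of acetonitrile in 51, the other order in none, too close to call in 12; the count takes in this pair too.

When a further pair of the class is taken up, the gap in the gas phase carries over to the conductor-like model of acetonitrile as it is, within 0.9 kcal/mol in eight cases of ten; a single barrier moves further, though by less than twice as much: 0.7 kcal/mol in the median against 0.4 kcal/mol; the 0.9 kcal/mol comes from the spread of the gaps' moves and says nothing of the error of the continuum model.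

This pair's gap moves by 0.3 kcal/mol, within the allowance of 0.9 kcal/mol; the pair's order holds: the isobutyl member has the lower barrier in the gas phase and in the conductor-like model of acetonitrile.

How often such an estimate holds was counted on some computed cases of the class; for further cases it may hold less often.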